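`CC[S+:6]([CH2:2][CH3:5])[CH-:1]CC(C)C`

The only thing I change between these two molecules is the group on C1: isobutyl in `CC[S+:6]([CH-:1]CC(C)C)[CH2:2][CH3:5]`, 3-cyanophenyl in `CC[S+:6]([CH-:1]c1cccc(C#N)c1)[CH2:2][CH3:5]`. Both have the same sulfur centre, S6, with two ethyl groups on it and C1 bound to it. C1 carries the formal negative charge and S6 the formal positive one. With the reacting atoms numbered, the isobutyl reaction is `CC[S+:6]([CH2:2][CH3:5])[CH-:1]CC(C)C>>[CH2:5]=[CH2:2].CC[S:6][CH2:1]CC(C)C`.

Follow the atoms. C1 takes H5 from C5, so H5-C1 forms and H5-C5 breaks. C2-S6 breaks as well, and C5-C2 rises to a double bond. Out comes ethene, `[CH2:5]=[CH2:2]`, and a neutral sulfide stays behind: `CC[S:6][CH2:1]CC(C)C` in one case, `CC[S:6][CH2:1]c1cccc(C#N)c1` in the other. The changed group sits directly on C1, an atom that gains a bond. S6 is its neighbour, and C2 and C5 lie beyond S6.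

What does that swap do to the barrier? At the transition state, how long is the new bond on C1, and how far has the carbon-sulfur bond on the other side of S6 come? Do the two members part ways on every bond, or on some of them only?

For the energies, here the level is ωB97M-V/def2-TZVP//B3LYP-D3(BJ)/def2-SVP in the gas phase, energies are told in electronic energy and a barrier is measured from the reactant at its lowest located minimum, save where something else is named. In the calculation, going from the isobutyl member to the 3-cyanophenyl member raises the barrier in electronic energy above the reactant at its lowest located minimum at ωB97M-V/def2-TZVP//B3LYP-D3(BJ)/def2-SVP in the gas phase by 4.3 kcal/mol, from 20.3 kcal/mol to 24.6 kcal/mol.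

Now to the transition states. The group stands on C1. The bond to ask about is H5-C1. In the optimised structures, H5-C1 at the transition state of the isobutyl member, 1.69 Å, is longer than that bond at the transition state of the 3-cyanophenyl member, 1.61 Å. The bond orders are of Wiberg's kind, in the IAO basis, at B3LYP-D3(BJ)/def2-SVP. Now H5 and its two carbons. The two members are about the same in the H5-C5 distance and the share of its change in bond order that H5-C1 has made, all at the transition state. For the bond order of H5-C5, the share of its change in bond order that H5-C5 has made at the transition state of the 3-cyanophenyl member, 34%, is larger than that at the transition state of the isobutyl member, 28%.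

Then comes C2-S6, the bond that leaves sulfur. C2-S6 at the transition state of the isobutyl member, 2.36 Å, is shorter than that bond at the transition state of the 3-cyanophenyl member, 2.46 Å, and the share of its change in bond order that C2-S6 has made at the transition state of the isobutyl member, 51%, is smaller than that at the transition state of the 3-cyanophenyl member, 57%.

Within each member, which of the three bonds has come furthest? At the transition state of the isobutyl member, H5-C5 and H5-C1 are about equally far along, and C2-S6 is further along than H5-C1 at the transition state of the isobutyl member. For the other member, at the transition state of the 3-cyanophenyl member, H5-C5 and H5-C1 are about equally far along, and at the transition state of the 3-cyanophenyl member, H5-C1 is less advanced than C2-S6. Set against the hydrogen's old bond, C2-S6 is further along than H5-C5 at the transition state of the isobutyl member, and C2-S6 is further along than H5-C5 at the transition state of the 3-cyanophenyl member.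

Where does the step end? Both members give ethene and a sulfide, and the two ends can be set side by side. The reaction energy in electronic energy between the separate, relaxed molecules of the two sides at ωB97M-V/def2-TZVP//B3LYP-D3(BJ)/def2-SVP in the gas phase for the isobutyl member, -25.9 kcal/mol, is lower than that for the 3-cyanophenyl member, -17.6 kcal/mol.

The calculation also has a second pair of barriers: the barrier in electronic energy above the reactant at its lowest located minimum at B3LYP-D3(BJ)/def2-SVP in the gas phase for the 3-cyanophenyl member, 15.0 kcal/mol, is higher than that for the isobutyl member, 10.9 kcal/mol.

And the H5-C1 distance at the transition state: does it go along with the barrier here?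

In this pair the lower barrier in electronic energy above the reactant at its lowest located minimum at ωB97M-V/def2-TZVP//B3LYP-D3(BJ)/def2-SVP in the gas phase goes with the longer H5-C1 distance at the transition state.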